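Two reactions, and I start with what sits where. The partner `CCC/[C:4](C)=[S+:8]/[O-:1]` carries a propyl and a methyl group on C4, with S8 bonded to C4 and O1 at the end of the chain. The alkyne `c1coc([C:3]#[CH:5])n1` has a hydrogen on C5 and an oxazol-2-yl group on C3. The reaction as drawn is `CCC/[C:4](C)=[S+:8]/[O-:1].c1coc([C:3]#[CH:5])n1>>CCC[C@@:4]1(C)[S:8][O:1][CH:5]=[C:3]1c1ncco1`. Two bonds form, C4-C3 and O1-C5, and C4, S8, O1, C5 and C3 end up in a ring of five atoms.

In the second member the alkyne is `COC[C:3]#[CH:5]`: a methoxymethyl group stands on C3 and everything else stays as it was. The changed group sits directly on C3, an atom that gains a bond. C5, the other alkyne carbon, is its neighbour and gains a bond too.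

What does this swap do to the barrier? How does the bond at C3 respond in the transition state, and how does O1-C5 at the neighbouring carbon respond? Where does each reaction end?

For the energies, here the level is ωB97M-V/def2-TZVP//B3LYP-D3(BJ)/def2-SVP in the gas phase, energies are told in electronic energy and a barrier is measured from the separated molecules, save where something else is named. In the calculation, going from the methoxymethyl member to the oxazol-2-yl member lowers the barrier in electronic energy above the separated molecules at ωB97M-V/def2-TZVP//B3LYP-D3(BJ)/def2-SVP in the gas phase by 5.2 kcal/mol, from 24.9 kcal/mol to 19.7 kcal/mol.

Now the two transition states, each with its reacting atoms in a ring of five. To follow the bonds, the bond orders are of Wiberg's kind, in the IAO basis, at B3LYP-D3(BJ)/def2-SVP. The bond to ask about is C4-C3, on the carbon that carries the changed group: the share of its change in bond order that C4-C3 has made at the transition state of the oxazol-2-yl member, 24%, is smaller than that at the transition state of the methoxymethyl member, 32%. Then comes the neighbouring carbon, where O1-C5 has covered 31% of the way to its product bond order at the transition state of the methoxymethyl member, and O1-C5 has covered 36% of the way to its product bond order at the transition state of the oxazol-2-yl member. Setting the two bonds of one saddle point side by side, C4-C3 and O1-C5 are about equally far along at the transition state of the methoxymethyl member. Taking the forming bonds as a pair, the mean share of their change in bond order that the two forming bonds have made at the transition state of the methoxymethyl member, 31%, and that at the transition state of the oxazol-2-yl member, 30%, are about the same.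

How evenly do the two bonds change? In the computed structures, the synchronicity at the transition state of the methoxymethyl member, 0.98, is larger than that at the transition state of the oxazol-2-yl member, 0.79. As for the position on the path, the transition state is early in both members.

At the end of the path, the reaction energy in electronic energy between the separate, relaxed molecules of the two sides at ωB97M-V/def2-TZVP//B3LYP-D3(BJ)/def2-SVP in the gas phase for the methoxymethyl member, -48.9 kcal/mol, is higher than that for the oxazol-2-yl member, -55.1 kcal/mol. Finally, for the barriers, the barrier in electronic energy above the separated molecules at B3LYP-D3(BJ)/def2-SVP in the gas phase for the methoxymethyl member, 15.1 kcal/mol, is higher than that for the oxazol-2-yl member, 8.7 kcal/mol.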